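I read the drawn structures before anything else. The reactant is `N/[CH:2]=[C:3](\O)[C:1](=O)[CH2:7]O`. C2 carries an amino group and a hydrogen. C3 carries a hydroxyl group and is drawn double-bonded to C2. C1 is the ketone carbon, bonded to C3 and to C7. C7 is a methylene carbon with its own hydroxyl group. The product is `N[CH:2]1[C:1](=O)[C:3]1(O)[CH2:7]O`. There C1, C2 and C3 make a three-membered ring, and C7 sits on C3.

Now the bookkeeping. C7-C3 forms. C1-C2 forms. C7-C1 breaks. C3-C2 drops to a single bond. The four reacting atoms make a ring of four at the saddle point. I commit to that list and go on.

What would one expect from the structures alone? The forecaster mistakenly reasoned that the amino group, which in fact donates to the far carbon C3, makes C2 the pushing carbon, so that C2 should attack the ketone carbon C1. The forecaster argued that this push into C1 would loosen the bond from C1 to C7. It reasoned that C7 would bridge C1 and C3, and that its new bond to C3 should form late. The forecaster concluded that the breaking bond should be stretched past a normal single bond, while the forming contact was expected to stay longer. On the energy, the forecaster thought that the three-membered ring and the lost conjugation would add to the cost of a neutral rearrangement without charge assistance.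

The RGD1 data set reports no path followed from this saddle point at a DFT level; it assigned the saddle point to this reaction with a trained classifier. The saddle point and the energies are the set's: electronic energies at B3LYP-D3/TZVP in the gas phase, each side as the set optimised it. Ours, at B3LYP-D3(BJ)/def2-SVP on the set's geometries, are the bond orders (Wiberg, IAO basis) and the IAO charges.

How long are the three contacts? The calculation gives 2.30 Å for C7-C3 and 1.68 Å for C1-C2 and 1.95 Å for C7-C1 at the transition state. On the forming contact of C7: the forecast of 2.25 Å for C7-C3 is 0.05 Å shorter than the calculated value and counts as a hit. On the breaking one: the forecast of 2.05 Å for C7-C1 is 0.10 Å longer than the calculated value and counts as a hit.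

How far has each bond come? In bond order, C7-C3 has made 25% of its change in bond order, and C7-C1 has made 56% of its change in bond order. On these two bonds of C7: the blind forecast that C7-C1 would be further along than C7-C3 at the transition state holds: at the transition state, C7-C3 is less advanced than C7-C1. The ring closure is my next question, and C1-C2 has made 72% of its change in bond order at the transition state. I note that at the transition state, C1-C2 is further along than C7-C1. For the old double bond the calculation gives a C3-C2 bond order of 1.05 at the transition state. Where does the saddle point stand between the two sides? Here on average the three forming and breaking bonds stand at 51% of their change in bond order, and the transition state is central.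

Only now the energies. The calculation gives a barrier of 96.4 kcal/mol above the reactant. On that height: the blind forecast of 52.0 kcal/mol for the barrier lies 44.4 kcal/mol under the calculated value. For the two sides the calculation gives a 46.7 kcal/mol reaction energy. For the way back it gives a reverse barrier above the product that comes to 49.6 kcal/mol.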